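The bonds to be made and broken are all named by the atom labels in this scheme: `Fc1ccccc1[C:1]#[N+:9][S-:7].CO[C:2]#[CH:8]>>CO[c:2]1[c:1](-c2ccccc2F)[n:9][s:7][cH:8]1`. The step drawn here, read from left to right, is a 1,3-dipolar cycloaddition of a nitrile sulfide to an alkyne.

Start with what has to be made: C1-C2 forms and S7-C8 forms, two new bonds between the two molecules. Nothing has to be broken outright, since no atom leaves either molecule. What gives way is multiple bonding: C1-N9 and C2-C8 are each drawn as triple bonds in the starting materials, and each ends up as a bond of a ring.

Take the nitrile sulfide, `Fc1ccccc1[C:1]#[N+:9][S-:7]`. Its reacting chain runs C1, N9, S7. C1 is triply bonded to N9, N9 carries a formal plus charge, and S7, at the end of the chain, carries a formal minus charge and is bonded to N9 alone. C1 also bears an aryl group, a benzene ring with a fluorine on the ring carbon next to the one attached to C1. That aryl group has no bond on the list of changes and comes through as drawn.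

The partner, `[CH:8]#[C:2]OC`, is a small alkyne with C2 and C8 as its two triply bonded carbons. C2 bears the oxygen of a methoxy group, and C8 bears a hydrogen. The pairing is fixed by the labels: the carbon with the aryl group bonds to the carbon with the methoxy group, and sulfur bonds to the carbon with the hydrogen.

The product, `CO[c:2]1[cH:8][s:7][n:9][c:1]1-c1ccccc1F`, has one new five-membered ring, closed through C1, C2, C8, S7 and N9, with no formal charges on it.

Barriers from the separated molecules, in electronic energy, in the gas phase, on geometries optimised at B3LYP-D3(BJ)/def2-SVP. At B3LYP-D3(BJ)/def2-SVP this step's barrier is 7.9 kcal/mol, at ωB97M-V/def2-TZVP 11.6 kcal/mol: a move by +3.7 kcal/mol. The 298 steps of its class computed alike show +3.9 kcal/mol in the median for that change, eight of ten between +3.2 kcal/mol and +5.3 kcal/mol: this step lies inside that span. The barrier at B3LYP-D3(BJ)/def2-SVP with the class's median added came within 1.4 kcal/mol of the barrier at ωB97M-V/def2-TZVP in eight of ten or more of these steps: allow for as much on a next step of the class. This step's own sum, 11.8 kcal/mol, misses its barrier at ωB97M-V/def2-TZVP by 0.2 kcal/mol: within the allowance.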